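In `N#C[C:3]1=[C:9](c2ccc(Cl)cc2)[C@H:6]2O[C@@H:2]1[CH:7]=[CH:5]2>>N#C[c:3]1[c:9](-c2ccc(Cl)cc2)[cH:6]o[cH:2]1.[CH:5]#[CH:7]`, the bonds that have to break are C6-C5 and C2-C7; no bond forms between atoms that were unbonded, and four further bonds, C6-C9, C3-C2, C7-C5 and C9-C3, change their order.

The step drawn here, read from left to right, is a retro-Diels-Alder loss of an alkyne from a 7-oxanorbornadiene to a furan.

What is the reactant? It is a bicycle with two bridgehead carbons, C2 and C6, each bearing one hydrogen. Three bridges span them: a single oxygen atom, the pair C3 and C9, and the pair C7 and C5. Each pair is joined by a double bond. C3 is bonded to C2 and C9 to C6; on the other bridge, C7 is bonded to C2 and C5 to C6.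

What sits at the reacting atoms? C3 bears the cyano group and C9 bears the para-chlorophenyl group. C7 and C5 bear one hydrogen each, and that bridge carries no other group.

Which atoms leave the bicycle? C6-C5 breaks and C2-C7 breaks, and the pair C7 and C5 departs as a separate molecule. C7-C5 rises to a triple bond.

What happens in the part that stays? C6-C9 gains double-bond character, and so does C3-C2, while C9-C3 drops to a single bond. Both bonds to the oxygen remain.

What is new in the products? One product, `N#Cc1cocc1-c1ccc(Cl)cc1`, is the furan: a five-membered ring of four carbons and the oxygen, with the cyano and para-chlorophenyl groups on neighbouring carbons and one hydrogen on each carbon next to the oxygen. The other, `C#C`, is the alkyne, with one hydrogen on each carbon.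

B3LYP-D3(BJ)/def2-SVP, gas phase, for energies, geometries and harmonic frequencies alike; in this class one molecule passes through the saddle point, and both barriers count from the reactant at its lowest located minimum. Zero-point energy is what a molecule's vibrations keep at absolute zero; a barrier takes in its change from starting point to saddle point. The barrier goes from 40.0 kcal/mol in electronic energy to 36.6 kcal/mol with zero-point energy: by -3.4 kcal/mol. Over 196 counted reactions of the class: a median of -2.9 kcal/mol, -3.4 kcal/mol to -2.3 kcal/mol for four in five. Taking 2.9 kcal/mol off the electronic barrier of each of these reactions gave the one with zero-point energy to within 0.6 kcal/mol in at least four cases in five: the margin to keep. Here: 37.1 kcal/mol with the median correction, 36.6 kcal/mol by the calculation: 0.5 kcal/mol apart, inside the margin.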